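A small ring with a plus and a minus drawn inside it: the forecaster thought at once of an opening that should come cheaply. I start from the same drawing, `[H]/N=[N+:6]1\C([O-])=[CH:2][C@H:3]1C=C`. The ring has four atoms. N6 carries the formal positive charge and an exocyclic double bond to the outer nitrogen. The ring carbon next to N6 carries the negatively charged oxygen and is doubly bonded to C2. C3 sits between C2 and N6 and bears the vinyl group. The product is `[H]/N=[N:6]\C(=O)/[CH:2]=[CH:3]\C=C`, an open chain. C3-N6 breaks. C2-C3 rises to a double bond, and the bond between C2 and the oxygen-bearing carbon drops to a single bond. The oxygen ends as a carbonyl, and N6 ends neutral.

Now the forecaster's line of thought. The forecaster reasoned that the electron pair of the breaking bond would settle on N6 and cancel its positive charge. It reasoned that the negatively charged oxygen should collapse to a carbonyl in the same motion. The forecaster argued that the vinyl group on C3 would steady whatever character develops at that carbon. It also expected the open chain to profit from a long conjugated system. The forecaster concluded that the step should release a good deal of energy. From that it inferred that the transition state would come early. The forecaster expected the breaking bond to be stretched only part of the way from its ring value at that point. The barrier, it thought, should come out below what neutral carbon rings of this size usually ask for their opening.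

I go to the geometry next. I want the breaking bond at both places. The optimised ring has C3-N6 at 1.51 Å at the reactant end of the path. The saddle point shows C3-N6 at 1.94 Å at the transition state, and it carries a single imaginary frequency of 488i cm-1. On that distance, the blind forecast of 1.95 Å for C3-N6 at the transition state was 0.01 Å too long, which counts as a hit.

A length alone does not tell me how much bonding is left. One convention is needed here: by bond order is meant the Wiberg bond order in the IAO basis, by charge the IAO charge, at B3LYP-D3(BJ)/def2-SVP. The saddle point keeps a bond order of 0.48 for C3-N6 at the transition state, next to a bond order of 1.19 for C2-C3. Put on a scale between the two ends, C3-N6 has covered 46% of the way to its product bond order. I also check how the changes are spread over the path: along the path the bonds change in one stage. As to where the saddle point lies, the blind forecast that the transition state would be early does not hold: this is a central transition state.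

The charges are my next stop. I take each atom at both places. For the nitrogen the calculation finds N6 with a charge of 0.12 e at the reactant end of the path and N6 with a charge of 0.01 e at the transition state. For the carbon I read C3 with a charge of 0.01 e at the reactant end of the path and C3 with a charge of 0.02 e at the transition state.

Energies remain. The convention comes in here: barriers are counted from the minimum at the reactant end of the path; unless something else is named they are given in electronic energy, in the gas phase, at ωB97M-V/def2-TZVP//B3LYP-D3(BJ)/def2-SVP. I take the overall balance before the climb. Between ring and chain lies a reaction energy of -24.1 kcal/mol in electronic energy between the minima at the two ends of the path at ωB97M-V/def2-TZVP//B3LYP-D3(BJ)/def2-SVP in the gas phase. Then the climb itself, on one fixed geometry with three functionals: with the saddle point and the minima on both sides kept as optimised at B3LYP-D3(BJ)/def2-SVP, the barrier in electronic energy above the minimum at the reactant end of the path in the gas phase comes to 14.8 kcal/mol at B3LYP-D3(BJ)/def2-SVP, 18.3 kcal/mol at M06-2X/def2-TZVP and 17.8 kcal/mol at ωB97M-V/def2-TZVP. The blind forecast of 12.0 kcal/mol for the barrier in electronic energy above the minimum at the reactant end of the path at ωB97M-V/def2-TZVP//B3LYP-D3(BJ)/def2-SVP in the gas phase was 5.8 kcal/mol too low.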